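Student: How high is the barrier for moving the cyano group along this carbon chain, and what does the transition state look like?

Tutor: Let us begin with what a forecaster could see before any calculation. It had the two structures, `[H]/[N:9]=[C:5](\[C:8]#N)[C:6](N)=[C:1](N)N` and `N#[C:8][C:1](N)(N)[C:6](N)=[C:5]=[NH:9]`, the bonds that change, and the method to be used. It had no energy, no distance and no bond order. The drawing says this: the cyano carbon C8 sits on C5, the carbon of the imine group. C5 is joined to C6, which bears one amino group, and C6 is joined to C1, which bears two amino groups. In the step C5-C8 breaks and C1-C8 forms. In the drawn structures C6-C1 drops to a single bond and C6-C5 rises to a double bond. The reacting atoms C1, C6, C5 and C8 make a ring of four atoms at the transition state.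

The forecaster reasoned that the three amino groups should spread any positive charge left on the chain if the cyano group began to leave like a cyanide, though it was mistaken to count the one on the middle carbon C6: only those on C1 can do so by resonance. It thought that this charge-separated character would make the shift cheaper than an ordinary carbon shift of this kind. It also expected the gas phase to make charge separation costly, and on balance it guessed a moderate barrier. On the geometry, the forecaster argued that the product should lie above the reactant, since conjugation would be given up. From that the forecaster concluded that the transition state would be late, with the forming bond expected to be the shorter of the two and the breaking bond the longer.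

Now the geometry from the calculation. For the new bond, the saddle point has C1-C8 at 2.28 Å at the transition state; the forecast of 2.10 Å for C1-C8 was 0.18 Å too short. For the bond being given up, it has C5-C8 at 2.25 Å; the forecast of 2.30 Å for C5-C8 was 0.05 Å too long, which counts as a hit. The saddle point also carries a single imaginary frequency of 330i cm-1.

Next, how far have the bonds come? A word on definitions: bond orders are Wiberg bond orders in the IAO basis and charges are IAO charges, at B3LYP-D3(BJ)/def2-SVP. By that measure, C5-C8 has made 77% of its change in bond order at the transition state, while C1-C8 has made 23% of its change in bond order. Over both bonds, the two forming and breaking bonds have made 50% of their change in bond order on average. On the position along the path: the blind forecast that the transition state would be late does not hold: this is a central transition state.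

That leaves the energy, and a convention is needed: what follows is electronic energy at ωB97M-V/def2-TZVP on geometries from B3LYP-D3(BJ)/def2-SVP in the gas phase wherever nothing else is named, with each barrier counted from the minimum at the reactant end of the path. The calculation gives a reaction energy in electronic energy between the minima at the two ends of the path at ωB97M-V/def2-TZVP//B3LYP-D3(BJ)/def2-SVP in the gas phase that comes to 27.7 kcal/mol. For the climb to the saddle point, the calculation gives a 63.3 kcal/mol barrier in electronic energy above the minimum at the reactant end of the path at ωB97M-V/def2-TZVP//B3LYP-D3(BJ)/def2-SVP in the gas phase. On the barrier: the blind forecast of 35.0 kcal/mol for the barrier in electronic energy above the minimum at the reactant end of the path at ωB97M-V/def2-TZVP//B3LYP-D3(BJ)/def2-SVP in the gas phase was 28.3 kcal/mol too low.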